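Let me look at the step: `C/[C:5](=[N:8]\O)[CH:2](O)[CH:6](N)[CH3:3]>>C/[C:5]([NH:8]O)=[CH:2]/O.N[CH:6]=[CH2:3]`.

The forecaster thought at once of a retro-ene fragmentation. I read the drawing myself. C3 is a methyl carbon on C6, and C6 carries the amino group. C2 carries the hydroxyl group and is joined to C6 and to C5. C5 bears a methyl group and the double bond to N8, and N8 carries a hydroxyl group. The C3-H3 bond must break, C2-C6 must break, and the N8-H3 bond must form. C6-C3 rises to a double bond and C2-C5 rises to a double bond, and C5-N8 drops to a single bond. The reacting atoms form a ring of six atoms.

The forecaster reasoned that the amino group on C6 would feed its lone pair into the new C6-C3 double bond. That donation should make C2-C6 cheaper to break. The forecaster argued that the hydroxyl group on C2 would feed the new C2-C5 double bond in the same way. A strong carbon-carbon single bond would still have to break, and an unactivated methyl carbon-hydrogen bond would have to stretch. The forecaster concluded that the two donor groups would only trim the cost. The forecaster guessed a barrier from that balance. The forecaster pictured C2-C6 stretched clearly past a bonding distance and short of separation. The forecaster pictured H3 somewhere between C3 and N8. The forecaster concluded that both partial bonds would stand at intermediate values and that the transition state would be central.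

Now I go to the calculation, one item at a time. The structure it locates has a single imaginary frequency of 1182i cm-1. I look at what moves in that mode. Of the stretching of the three forming and breaking bonds in the imaginary mode, N8-H3 makes up 52%. Of the stretching of the three forming and breaking bonds in the imaginary mode, C3-H3 makes up 48%. Of the stretching of the three forming and breaking bonds in the imaginary mode, C2-C6 makes up 0%.

Next I follow the bond that H3 leaves. The optimised geometries have C3-H3 measuring 1.10 Å at the reactant end of the path, then C3-H3 measuring 1.31 Å at the transition state. The forecast of 1.38 Å for C3-H3 came out 0.07 Å too long, which counts as a hit.

Then the bond that H3 goes to. The computed path has N8-H3 measuring 1.39 Å, then N8-H3 measuring 1.03 Å at the product end of the path.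

I turn to the carbon-carbon bond that breaks. The calculation holds C2-C6 measuring 1.56 Å at the reactant end of the path, then C2-C6 measuring 2.60 Å at the transition state. The forecast of 2.15 Å for C2-C6 came out 0.45 Å too short.

What does all this cost? Barriers are counted from the minimum at the reactant end of the path; unless something else is named they are given in electronic energy, in the gas phase, at ωB97M-V/def2-TZVP//B3LYP-D3(BJ)/def2-SVP. I note a reaction energy in electronic energy between the minima at the two ends of the path at ωB97M-V/def2-TZVP//B3LYP-D3(BJ)/def2-SVP in the gas phase that comes to 29.2 kcal/mol. Now the climb itself, and I commit to it: the calculation gives a 58.8 kcal/mol barrier in electronic energy above the minimum at the reactant end of the path at ωB97M-V/def2-TZVP//B3LYP-D3(BJ)/def2-SVP in the gas phase. The blind forecast of 45.0 kcal/mol for the barrier in electronic energy above the minimum at the reactant end of the path at ωB97M-V/def2-TZVP//B3LYP-D3(BJ)/def2-SVP in the gas phase came out 13.8 kcal/mol too low.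

How far has each bond come? By bond order is meant the Wiberg bond order in the IAO basis, by charge the IAO charge, at B3LYP-D3(BJ)/def2-SVP. For the three bonds that form or break, I write down a bond order of 0.38 for N8-H3 at the transition state, a bond order of 0.52 for C3-H3 and a bond order of 0.19 for C2-C6. The other three bonds of the ring carry a bond order of 1.33 for C6-C3, a bond order of 1.51 for C2-C5 and a bond order of 1.25 for C5-N8.

I check the charges atom by atom. Nitrogen carries -0.14 e on N8 at the reactant end of the path, then -0.24 e on N8 at the transition state. The migrating atom carries 0.11 e on H3 at the reactant end of the path, then 0.19 e on H3 at the transition state.

Now I put the bond orders on a common scale. N8-H3 stands at 44% of its change in bond order. C3-H3 stands at 47% of its change in bond order. C2-C6 stands at 80% of its change in bond order. Along the path C3-H3 and N8-H3 change together, and along the path C3-H3 lags behind C2-C6. The path runs in one stage. On average the three forming and breaking bonds stand at 57% of their change in bond order at the transition state. The blind forecast that the transition state would be central holds: this is a central transition state.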